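How high is the barrier of this step, and what does "the barrier" mean here?

Start with the step as drawn: `C[C:1](C)=[S+:5][O-:6].COC(=O)[C:2]#[C:8]C(F)(F)F>>COC(=O)[C:2]1=[C:8](C(F)(F)F)[O:6][S:5][C:1]1(C)C`. C1 carries two methyl groups and a double bond to S5, and S5 carries O6. S5 has the formal plus charge and O6 the formal minus charge. A triple bond joins C2 and C8; C2 bears the ester group and C8 bears the trifluoromethyl group. In the product, C1-C2 and O6-C8 are new bonds, C1-S5 drops to a single bond, and C2-C8 is a double bond. The new ring holds five atoms: C1, C2, C8, O6 and S5.

The step drawn here, read from left to right, is a 1,3-dipolar cycloaddition of a sulfine (a thiocarbonyl oxide) to an alkyne.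

From these structures one would expect an easier step than with an unactivated alkyne, because the ester and trifluoromethyl groups should leave a small frontier orbital gap. The forecaster reasoned that the two methyl groups on C1 would add a cost beside the ester group. The oxygen end, as the less polarizable terminus, should add a cost as well. The forecaster reasoned that turning the triple bond into a ring double bond would release much energy. It expected the strong new carbon-carbon bond to help, and it expected the weak sulfur-oxygen single bond to work against that. The forecaster concluded that the step should run downhill.

A convention comes before any number: what follows is electronic energy at ωB97M-V/def2-TZVP on geometries from B3LYP-D3(BJ)/def2-SVP in the gas phase wherever nothing else is named, with each barrier counted from the separated molecules. The calculation gives a barrier of 13.6 kcal/mol in electronic energy above the separated molecules at ωB97M-V/def2-TZVP//B3LYP-D3(BJ)/def2-SVP in the gas phase. The blind forecast of 15.0 kcal/mol for the barrier in electronic energy above the separated molecules at ωB97M-V/def2-TZVP//B3LYP-D3(BJ)/def2-SVP in the gas phase lies 1.4 kcal/mol over the calculated value and counts as a hit.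

From this bare electronic energy we go on through the other kinds. Next comes a barrier of 14.4 kcal/mol in electronic energy with zero-point energy above the separated molecules at ωB97M-V/def2-TZVP//B3LYP-D3(BJ)/def2-SVP in the gas phase. After it stands a barrier of 13.9 kcal/mol in enthalpy above the separated molecules at ωB97M-V/def2-TZVP//B3LYP-D3(BJ)/def2-SVP in the gas phase.

The next kind of barrier is the height of the saddle point over the starting molecules at a stated temperature and standard state, and it is the quantity that enters the rate constant.

The harmonic treatment yields a barrier of 29.4 kcal/mol in free energy (harmonic, 1 atm) above the separated molecules at ωB97M-V/def2-TZVP//B3LYP-D3(BJ)/def2-SVP in the gas phase. Treating the low modes differently yields a barrier of 29.4 kcal/mol in free energy (low modes after Grimme, 1 atm) above the separated molecules at ωB97M-V/def2-TZVP//B3LYP-D3(BJ)/def2-SVP in the gas phase. A change of standard state brings a barrier of 27.5 kcal/mol in free energy (harmonic, 1 M) above the separated molecules at ωB97M-V/def2-TZVP//B3LYP-D3(BJ)/def2-SVP in the gas phase. Its partner with the low modes treated as before is a barrier of 27.5 kcal/mol in free energy (low modes after Grimme, 1 M) above the separated molecules at ωB97M-V/def2-TZVP//B3LYP-D3(BJ)/def2-SVP in the gas phase.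

Now keep the geometries and vary the method: the barrier in electronic energy above the separated molecules in the gas phase, always with the saddle point and the minima on both sides as optimised at B3LYP-D3(BJ)/def2-SVP, comes to 2.7 kcal/mol at B3LYP-D3(BJ)/def2-SVP, 3.7 kcal/mol at B3LYP-D3(BJ)/6-31G(d), 7.2 kcal/mol at ωB97X-D/def2-SVP, 17.4 kcal/mol at ωB97X-D/def2-TZVP and 13.6 kcal/mol at ωB97M-V/def2-TZVP. Each of the others can be set beside the level of the geometries. Set against B3LYP-D3(BJ)/def2-SVP, B3LYP-D3(BJ)/6-31G(d)//B3LYP-D3(BJ)/def2-SVP moves the barrier, counted from the separated molecules, by 1.0 kcal/mol, which counts as about the same, both in electronic energy in the gas phase. Likewise, set against B3LYP-D3(BJ)/def2-SVP, ωB97X-D/def2-SVP//B3LYP-D3(BJ)/def2-SVP raises the barrier, counted from the separated molecules, by 4.5 kcal/mol, both in electronic energy in the gas phase. And set against B3LYP-D3(BJ)/def2-SVP, ωB97X-D/def2-TZVP//B3LYP-D3(BJ)/def2-SVP raises the barrier, counted from the separated molecules, by 14.8 kcal/mol, both in electronic energy in the gas phase.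

Solvent comes last. For acetonitrile, going from the gas phase to a conductor-like polarizable continuum model of acetonitrile at B3LYP-D3(BJ)/def2-SVP, in electronic energy, raises the barrier, counted from the separated molecules, by 1.6 kcal/mol, and going from the gas phase to the SMD (solvation model based on density) continuum model of acetonitrile at B3LYP-D3(BJ)/def2-SVP, in electronic energy, raises the barrier, counted from the separated molecules, by 1.5 kcal/mol. For toluene, going from the gas phase to a conductor-like polarizable continuum model of toluene at B3LYP-D3(BJ)/def2-SVP, in electronic energy, moves the barrier, counted from the separated molecules, by 0.9 kcal/mol, which counts as about the same, and going from the gas phase to the SMD (solvation model based on density) continuum model of toluene at B3LYP-D3(BJ)/def2-SVP, in electronic energy, raises the barrier, counted from the separated molecules, by 1.7 kcal/mol.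

Where does the step lead? The path closes with a reaction energy of -56.1 kcal/mol in electronic energy between the minima at the two ends of the path at B3LYP-D3(BJ)/def2-SVP in the gas phase. Its ends also give a reaction energy of -48.3 kcal/mol in electronic energy between the minima at the two ends of the path at ωB97M-V/def2-TZVP//B3LYP-D3(BJ)/def2-SVP in the gas phase. Next stands a reaction energy of -55.6 kcal/mol in electronic energy between the separate, relaxed molecules of the two sides at ωB97M-V/def2-TZVP//B3LYP-D3(BJ)/def2-SVP in the gas phase. The blind forecast of -40.0 kcal/mol for the reaction energy in electronic energy between the separate, relaxed molecules of the two sides at ωB97M-V/def2-TZVP//B3LYP-D3(BJ)/def2-SVP in the gas phase lies 15.6 kcal/mol over the calculated value.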